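Which groups sit on the reacting atoms of `[CH:1]#[N+:3][NH-:6].CO/[CH:8]=[CH:7]/C>>CO[C@@H:8]1[CH:1]=[N:3][NH:6][C@H:7]1C`? In the nitrile imine `[CH:1]#[N+:3][NH-:6]`, C1 is a terminal carbon with one hydrogen, triple-bonded to N3, and N6 at the other end of the chain carries one hydrogen. N3 bears the formal positive charge and N6 the formal negative one. In the alkene `CO/[CH:8]=[CH:7]/C`, C8 carries a methoxy group and one hydrogen, C7 a methyl group and one hydrogen, and a double bond joins them.

What stands on the other side? The single product `CO[C@@H:8]1[CH:1]=[N:3][NH:6][C@H:7]1C` is a five-membered ring with no formal charge, its atoms running C8, C1, N3, N6, C7. C8 and C7 are stereocentres as drawn.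

As drawn, from left to right, this step is a 1,3-dipolar cycloaddition of a nitrile imine to an alkene.

Which bonds differ between the two sides? C1-C8 forms, and N6-C7 forms. The C8-C7 double bond drops to a single bond. C1-N3, triple on the left, is drawn double on the right.

The geometries come from B3LYP-D3(BJ)/def2-SVP and stay the same at both levels; the comparison is of electronic energies in the gas phase; by reaction energy is meant the difference between the separate, relaxed molecules of the two sides.

The reaction energy of this step is -58.0 kcal/mol at B3LYP-D3(BJ)/def2-SVP, -52.7 kcal/mol at B3LYP-D3(BJ)/def2-TZVP: the reaction energy shifts by +5.3 kcal/mol.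

Among the 323 steps counted for this class, the median shift is +6.8 kcal/mol, with eight of ten between +5.8 kcal/mol and +9.1 kcal/mol; among those counted, this step lies under that span.

For a further step in this class, add 6.8 kcal/mol to its reaction energy at B3LYP-D3(BJ)/def2-SVP to estimate the one at B3LYP-D3(BJ)/def2-TZVP, usually to within 2.3 kcal/mol, as far as that span reaches from the median; it is the shift's spread that the margin measures: how near either level comes to the true value is another matter.

On this step: -58.0 kcal/mol plus 6.8 kcal/mol gives -51.2 kcal/mol; the calculation at B3LYP-D3(BJ)/def2-TZVP has -52.7 kcal/mol, a gap of 1.5 kcal/mol, inside the margin; a step beyond the span's end nearer the median can still lie inside the margin, which is the span's longer side.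

How often such an estimate holds was counted on some computed cases of the class; for further cases it may hold less often.

With the geometries unchanged, a better level, ωB97M-V/def2-TZVP, gives this step a reaction energy of -64.0 kcal/mol.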